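Notes to self, so I can come back to this step cold. The forecaster could see the two structures, the bonds that change, the level, the medium and what was being asked. It could see no number of the calculation: no energy, no distance, no bond order. So start where it started, with the drawing.

The step as drawn: `Fc1ccc(/[CH:5]=[S+:1]/[O-:7])cc1.C[C:6]#[C:3]Br>>C[C:6]1=[C:3](Br)[C@H:5](c2ccc(F)cc2)[S:1][O:7]1`.

As drawn, from left to right, this step is a 1,3-dipolar cycloaddition of a sulfine (a thiocarbonyl oxide) to an alkyne.

Partner A is `[O-:7]/[S+:1]=[CH:5]/c1ccc(F)cc1`, which bears S1, C5 and O7, and partner B is `C[C:6]#[C:3]Br`, which bears C3 and C6.

Read partner A off the drawing. C5 carries one hydrogen and a para-fluorophenyl ring, and it is double-bonded to S1. S1 carries a formal plus charge and is bonded to O7, which carries a formal minus charge. So C5, S1 and O7 make a chain of three atoms with C5 and O7 at its ends. Partner B is short: a methyl group on C6, a bromine on C3, and a triple bond between those two carbons.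

On the right of the arrow, the ends of the chain are tied to the alkyne carbons, and a ring of five atoms stands there: C5, C3, C6, O7 and S1. Two bonds form, C5-C3 and O7-C6. C5-S1 drops to a single bond. C3-C6 is triple on the left and double on the right, with the bromine still on C3 and the methyl group still on C6. Note the pairing of the ends: C5 goes to the carbon with the bromine, and O7 goes to the carbon with the methyl group. The aryl ring stays on C5, which keeps its hydrogen.

Now the forecaster's line of thought. The forecaster pictured C5 as the soft nucleophilic end of the chain and O7 as the hard end. It reasoned that the bromine makes C3 the more electrophilic alkyne carbon. It concluded that the carbon-carbon bond should form ahead of the carbon-oxygen bond. The forecaster expected C5-C3 to be the shorter of the two contacts at the saddle point and O7-C6 the longer.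

For the barrier, the forecaster judged both partners to be only moderately reactive. It thought the sulfine a poor dipole and partner B not strongly activated. It argued that an alkyne should pay a real distortion cost to bend into the ring-closing geometry. The forecaster reasoned that counting from the complex of the two partners should add to the climb. The last item was the look of the saddle point. The forecaster judged the ring to be partly formed there, so it expected a central transition state.

Now the calculation, one item at a time, starting with the distances. The optimised transition state has a C5-C3 distance of 2.27 Å at the transition state. The forecast of 2.25 Å for C5-C3 was 0.02 Å too short, which counts as a hit. The other new bond shows an O7-C6 distance of 2.19 Å. The forecast of 2.45 Å for O7-C6 was 0.26 Å too long. The guess that C5-C3 would be the shorter of the two contacts does not hold: O7-C6 is the shorter. For scale, the finished ring has a C5-C3 distance of 1.51 Å at the product end of the path and an O7-C6 distance of 1.36 Å.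

Turning to the frontier orbitals of the two partners, the gap from the HOMO of partner B to the LUMO of partner A at B3LYP-D3(BJ)/def2-SVP, 4.2 eV, is smaller than the gap from the HOMO of partner A to the LUMO of partner B at B3LYP-D3(BJ)/def2-SVP, 6.6 eV.

Now the height of the step. Unless something else is named, an energy here is an electronic energy at ωB97M-V/def2-TZVP on geometries from B3LYP-D3(BJ)/def2-SVP in the gas phase, and a barrier is counted from the complex of the two partners. As for the shape of the route from the complex to the ring, the path has a single stage. With the saddle point and the minima on both sides kept as optimised at B3LYP-D3(BJ)/def2-SVP, the barrier in electronic energy above the complex of the two partners in the gas phase comes to 17.1 kcal/mol at B3LYP-D3(BJ)/def2-SVP, 18.7 kcal/mol at M06-2X/6-31G(d), 16.5 kcal/mol at PBE0-D3(BJ)/def2-SVP, 20.7 kcal/mol at PBE0-D3(BJ)/def2-TZVP and 23.4 kcal/mol at ωB97M-V/def2-TZVP. The blind forecast of 24.0 kcal/mol for the barrier in electronic energy above the complex of the two partners at ωB97M-V/def2-TZVP//B3LYP-D3(BJ)/def2-SVP in the gas phase was 0.6 kcal/mol too high, which counts as a hit. The step as a whole comes to a reaction energy of -52.5 kcal/mol in electronic energy between the minima at the two ends of the path at ωB97M-V/def2-TZVP//B3LYP-D3(BJ)/def2-SVP in the gas phase.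

One question remains: the look of the transition state. By bond order is meant the Wiberg bond order in the IAO basis, by charge the IAO charge, at B3LYP-D3(BJ)/def2-SVP. The bonds already present in the partners come in with C5-S1 with a bond order of 1.30 at the transition state, C3-C6 with a bond order of 2.41 and O7-S1 with a bond order of 1.15. For the new bonds, the bond order of C5-C3 at the transition state, 0.30, and that of O7-C6, 0.26, are about the same. C5-C3 stands at 30% of its change in bond order at the transition state, and O7-C6 stands at 24% of its change in bond order. The two forming bonds have made 27% of their change in bond order on average, and the calculation assigns a synchronicity of 0.90 at the transition state. The blind forecast that the transition state would be central does not hold: this is an early transition state.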